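Look at what is drawn in `O=[S:7]1(=O)[CH2:8][CH:5]=[C:9](c2ccncc2)[CH2:3]1`. You have a five-membered ring of four carbons and one sulfur. S7 carries two oxygens and sits between two methylene carbons, C3 and C8. The ring double bond joins C5 and C9, C5 bears a single hydrogen, and C9 bears the pyridyl group. C9 has no bond to S7.

What must change on the way to `O=[S:7]=O` and `[CH2:8]=[CH:5][C:9](=[CH2:3])c1ccncc1`? C3-S7 breaks and C8-S7 breaks. C5-C9 drops to a single bond, C8-C5 rises to a double bond, and C9-C3 rises to a double bond. The sulfur leaves with its two oxygens, and the four carbons end up as a diene with the pyridyl group on an inner carbon.

What would you make of that with no computer at hand? The forecaster reasoned that this step would be the reverse of adding the sulfur unit across a diene. It expected the pyridine ring to lower the barrier only a little. The forecaster judged that such extrusions would need heating at moderate temperatures, and that this should fix the height of the barrier. The forecaster reasoned that two carbon-sulfur sigma bonds would be traded for one extra carbon-carbon pi bond and the sulfur-oxygen bonds of free sulfur dioxide. It expected this trade to cost energy, and it thought that conjugation with the aryl ring would trim the cost.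

For everything that comes now, the level is ωB97M-V/def2-TZVP//B3LYP-D3(BJ)/def2-SVP in the gas phase and the energies are given in electronic energy, unless something else is named; a barrier is counted from the reactant at its lowest located minimum.

How high is the saddle point? The calculation gives a barrier in electronic energy above the reactant at its lowest located minimum at ωB97M-V/def2-TZVP//B3LYP-D3(BJ)/def2-SVP in the gas phase that comes to 33.7 kcal/mol. The blind forecast of 33.0 kcal/mol for the barrier in electronic energy above the reactant at its lowest located minimum at ωB97M-V/def2-TZVP//B3LYP-D3(BJ)/def2-SVP in the gas phase came out 0.7 kcal/mol too low, which counts as a hit.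

And what does the whole change cost? The step carries a reaction energy of 18.0 kcal/mol in electronic energy between the separate, relaxed molecules of the two sides at ωB97M-V/def2-TZVP//B3LYP-D3(BJ)/def2-SVP in the gas phase. The blind forecast of 14.0 kcal/mol for the reaction energy in electronic energy between the separate, relaxed molecules of the two sides at ωB97M-V/def2-TZVP//B3LYP-D3(BJ)/def2-SVP in the gas phase came out 4.0 kcal/mol too low.

From where do you start the count? You have one reactant here, and the path begins at a minimum of that molecule. That minimum is a starting point of its own, and counting from it you get a barrier in electronic energy above the minimum at the reactant end of the path at ωB97M-V/def2-TZVP//B3LYP-D3(BJ)/def2-SVP in the gas phase that comes to 33.7 kcal/mol.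

Now keep the structures and change the method. Keeping the structures of the saddle point and of the minima on both sides as B3LYP-D3(BJ)/def2-SVP gave them, the barrier in electronic energy above the reactant at its lowest located minimum in the gas phase is 19.8 kcal/mol at B3LYP-D3(BJ)/def2-SVP, 22.8 kcal/mol at B3LYP-D3(BJ)/6-31G(d), 27.2 kcal/mol at PBE0-D3(BJ)/def2-SVP, 29.2 kcal/mol at ωB97X-D/6-311+G(d,p) and 33.7 kcal/mol at ωB97M-V/def2-TZVP.

What does each change of method do, measured from the level of the geometry? Take the basis set change within the same functional: in electronic energy in the gas phase, the change from B3LYP-D3(BJ)/def2-SVP to B3LYP-D3(BJ)/6-31G(d)//B3LYP-D3(BJ)/def2-SVP raises the barrier, counted from the reactant at its lowest located minimum, by 2.9 kcal/mol. Now swap the functional and keep the basis set: in electronic energy in the gas phase, the change from B3LYP-D3(BJ)/def2-SVP to PBE0-D3(BJ)/def2-SVP//B3LYP-D3(BJ)/def2-SVP raises the barrier, counted from the reactant at its lowest located minimum, by 7.4 kcal/mol. Finally, for the range-separated option, in electronic energy in the gas phase, the change from B3LYP-D3(BJ)/def2-SVP to ωB97X-D/6-311+G(d,p)//B3LYP-D3(BJ)/def2-SVP raises the barrier, counted from the reactant at its lowest located minimum, by 9.4 kcal/mol.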